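In `C[C:1](=[CH2:7])/[CH:6]=[CH:8]/Cl.N#C[C:4]#[CH:3]>>C[C:1]1=[CH:6][C@H:8](Cl)[CH:3]=[C:4](C#N)[CH2:7]1`, chlorine sits on C8 and the cyano group on C4, while a methyl group stands on C1, next to the reacting end C7. As drawn, from left to right, this step is a Diels-Alder reaction with an alkyne as the dienophile.

What are the two molecules on the left? The diene `[CH2:7]=[C:1](C)/[CH:6]=[CH:8]/Cl` is a chain of four carbons, C7, C1, C6 and C8, with double bonds between C7 and C1 and between C6 and C8. C7 is a methylene end, and C8 carries one hydrogen beside its chlorine. The dienophile `[CH:3]#[C:4]C#N` has a triple bond between C3 and C4, and C3 carries one hydrogen.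

What stands on the right? The product `C[C:1]1=[CH:6][C@H:8](Cl)[CH:3]=[C:4](C#N)[CH2:7]1` is one molecule with a six-membered ring, running C1, C6, C8, C3, C4, C7 and back to C1. C8 is a stereocentre there, drawn with one configuration, and bears chlorine and hydrogen. C7 is now a ring methylene between C1 and C4.

Which bonds change? Two bonds are new: C7-C4 forms and C8-C3 forms. C7-C1 drops to a single bond, and C6-C8 drops to a single bond. C1-C6 rises to a double bond. C4-C3 drops from a triple to a double bond.

Reaction energies are differences between the separate, relaxed molecules of the two sides; one set of geometries, optimised at B3LYP-D3(BJ)/def2-SVP, serves both levels; the comparison is of electronic energies in the gas phase.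

This step's reaction energy is -61.8 kcal/mol at B3LYP/def2-SVP and -68.6 kcal/mol at B3LYP-D3(BJ)/def2-SVP; the shift is -6.8 kcal/mol.

Within the class, over 121 counted steps, the shift has a median of -8.6 kcal/mol, eight of ten from -10.8 kcal/mol to -6.9 kcal/mol; this step, one of those counted, lies over that span.

On a further step of the class, the class's rule gives that step's reaction energy at B3LYP-D3(BJ)/def2-SVP as the one at B3LYP/def2-SVP less 8.6 kcal/mol, allowing 2.2 kcal/mol, as far as that span reaches from the median; the margin tells how well the one level can stand in for the other in this class, not how accurate either is.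

Worked on this step, -61.8 kcal/mol less 8.6 kcal/mol makes -70.4 kcal/mol; the value computed at B3LYP-D3(BJ)/def2-SVP is -68.6 kcal/mol, 1.8 kcal/mol away, inside the margin; a step beyond the span's end nearer the median can still lie inside the margin, which is the span's longer side.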